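The ring of atoms in which the bonds change is the place to start, and the reaction as drawn shows where it lies: `COC(=O)C[N:2]=[N+:9]=[N-:7].C/[CH:8]=[CH:4]/C=O>>COC(=O)C[N:2]1[N:9]=[N:7][C@H:4](C=O)[C@H:8]1C`. As drawn, from left to right, this step is a 1,3-dipolar cycloaddition of an azide to an alkene. In the azide, N2 carries the methylene group next to the ester, N9 is the central nitrogen with the formal positive charge, and N7 is the terminal nitrogen with the formal negative charge. In the alkene, C8 bears the methyl group and C4 the formyl group. Two bonds form, N2-C8 and N7-C4, and the drawn product holds a five-membered ring of N2, N9, N7, C4 and C8. C8-C4 drops to a single bond, and N2-N9 also drops to a single bond. At the saddle point the reacting atoms form a ring of five atoms. The carbonyl group on C4 is s-cis there, with its oxygen on the same side of its bond to C4 as the double bond C8-C4.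

That saddle point and the minima on both sides were optimised at B3LYP-D3(BJ)/def2-SVP in the gas phase, and each further level discussed is a single-point energy on those structures. What this case can show is confined to one saddle point on one set of structures: it sets out numbers at four levels and takes no position on their merit. How high does the saddle point stand above the separated azide and alkene? And how far does that number differ from level to level?

Unless the sentence names something else, read every energy as electronic energy at B3LYP-D3(BJ)/def2-SVP in the gas phase and every barrier as measured from the separated molecules. For the optimised structures, the calculation arrives at a barrier of 7.8 kcal/mol at B3LYP-D3(BJ)/def2-SVP in the gas phase, in electronic energy, above the separated molecules. The step as a whole carries a reaction energy of -26.2 kcal/mol at B3LYP-D3(BJ)/def2-SVP in the gas phase, in electronic energy, between the separate, relaxed molecules of the two sides.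

The next level exchanges the functional and keeps the basis set of the geometry's own level. On the saddle point it returns a barrier of 11.8 kcal/mol at ωB97X-D/def2-SVP//B3LYP-D3(BJ)/def2-SVP in the gas phase, in electronic energy, above the separated molecules. From B3LYP-D3(BJ)/def2-SVP to ωB97X-D/def2-SVP//B3LYP-D3(BJ)/def2-SVP the barrier, counted from the separated molecules, rises by 4.0 kcal/mol; both barriers are in electronic energy in the gas phase. Its figure for the step as a whole is a reaction energy of -33.2 kcal/mol at ωB97X-D/def2-SVP//B3LYP-D3(BJ)/def2-SVP in the gas phase, in electronic energy, between the separate, relaxed molecules of the two sides.

The level after that keeps this functional and exchanges the basis set. Here the saddle point carries a barrier of 14.7 kcal/mol at ωB97X-D/6-311+G(d,p)//B3LYP-D3(BJ)/def2-SVP in the gas phase, in electronic energy, above the separated molecules. From B3LYP-D3(BJ)/def2-SVP to ωB97X-D/6-311+G(d,p)//B3LYP-D3(BJ)/def2-SVP the barrier, counted from the separated molecules, rises by 6.9 kcal/mol; both barriers are in electronic energy in the gas phase. The step as a whole comes out with a reaction energy of -28.9 kcal/mol at ωB97X-D/6-311+G(d,p)//B3LYP-D3(BJ)/def2-SVP in the gas phase, in electronic energy, between the separate, relaxed molecules of the two sides.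

The remaining level differs from the geometry's own in both functional and basis set. The saddle point is assigned a barrier of 15.2 kcal/mol at ωB97M-V/def2-TZVP//B3LYP-D3(BJ)/def2-SVP in the gas phase, in electronic energy, above the separated molecules. From B3LYP-D3(BJ)/def2-SVP to ωB97M-V/def2-TZVP//B3LYP-D3(BJ)/def2-SVP the barrier, counted from the separated molecules, rises by 7.4 kcal/mol; both barriers are in electronic energy in the gas phase. The closing figure, for the step as a whole, is a reaction energy of -28.6 kcal/mol at ωB97M-V/def2-TZVP//B3LYP-D3(BJ)/def2-SVP in the gas phase, in electronic energy, between the separate, relaxed molecules of the two sides.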